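I begin with the drawing: `C1C[N+:5]([O-:7])=[CH:9]C1.C[C:2](C(F)(F)F)=[O:8]>>C[C@@:2]1(C(F)(F)F)[O:7][N:5]2CCC[C@@H:9]2[O:8]1`. C2 carries a methyl group and a trifluoromethyl group, and it is double-bonded to O8. N5 and C9 sit side by side in the ring, joined by a double bond. C9 carries one hydrogen. N5 carries the formal positive charge and also bears O7, which carries the formal negative charge.

As drawn, from left to right, this step is a 1,3-dipolar cycloaddition of a nitrone to a carbonyl group. Partner A is `[O-:7][N+:5]1=[CH:9]CCC1`, which bears N5, O7 and C9, and partner B is `C[C:2](=[O:8])C(F)(F)F`, which bears C2 and O8.

Now I list the changes. Two bonds form: C9-O8 and O7-C2. C9-N5 drops to a single bond. O8-C2 drops to a single bond. The atoms O7, N5, C9, O8 and C2 then make up a new ring. I have four questions. How long are the new bonds at the saddle point? How far has each bond come there? Which partner gives electrons? How high is the barrier?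

I go to the saddle point. It has a single imaginary frequency of 360i cm-1, and its shape is exo. The new contacts there show lengths of 1.99 Å for C9-O8 and 1.74 Å for O7-C2 at the transition state. For the product I find C9-O8 measuring 1.44 Å at the product end of the path and O7-C2 measuring 1.44 Å.

Next, how far has each bond come? Charges are IAO charges and bond orders are Wiberg bond orders in the IAO basis, at B3LYP-D3(BJ)/def2-SVP. At the saddle point I count C9-O8 with a bond order of 0.35 at the transition state and O7-C2 with a bond order of 0.56. The two drawn double bonds stand at C9-N5 with a bond order of 1.40 and O8-C2 with a bond order of 1.35. On average the two forming bonds stand at 47% of their change in bond order. The transition state is central. The path has a single stage.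

Electrons next. I follow the charge between the partners. Partner A has given up 0.25 e of charge at the transition state, and partner B has taken up 0.25 e of charge at the transition state. The orbitals speak to the same question: the gap from the HOMO of partner A to the LUMO of partner B at B3LYP-D3(BJ)/def2-SVP, 4.1 eV, is smaller than the gap from the HOMO of partner B to the LUMO of partner A at B3LYP-D3(BJ)/def2-SVP, 7.5 eV.

Now I want the barrier. Barriers are counted from the separated molecules; unless something else is named they are given in electronic energy, in the gas phase, at M06-2X/def2-TZVP//B3LYP-D3(BJ)/def2-SVP. I get a barrier of -3.0 kcal/mol in electronic energy above the separated molecules at M06-2X/def2-TZVP//B3LYP-D3(BJ)/def2-SVP in the gas phase. Beside it stands a barrier of 8.8 kcal/mol in electronic energy above the complex of the two partners at M06-2X/def2-TZVP//B3LYP-D3(BJ)/def2-SVP in the gas phase. Counted from the separated molecules this barrier is negative: the two first bind to a complex 11.8 kcal/mol below them, and the saddle point still lies below where they started.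

What does it cost to bend each partner into shape? The electronic distortion energy of partner A at B3LYP-D3(BJ)/def2-SVP in the gas phase, 19.6 kcal/mol, and that of partner B, 18.7 kcal/mol, are about the same. Against that cost I set an electronic interaction energy of -43.3 kcal/mol between the two distorted partners at the transition state at B3LYP-D3(BJ)/def2-SVP in the gas phase.

Where does the step end? The calculation gives a reaction energy of -26.2 kcal/mol in electronic energy between the separate, relaxed molecules of the two sides at M06-2X/def2-TZVP//B3LYP-D3(BJ)/def2-SVP in the gas phase.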